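`CC[C:3]#[N+:7][CH2-:1].C[C:6](C)=[N:8]C(F)(F)F`

An ethyl group sits on C3, two methyl groups on C6 and a trifluoromethyl group on N8, while C1 carries two hydrogens: `CC[C:3]#[N+:7][CH2-:1].C[C:6](C)=[N:8]C(F)(F)F>>CC[C:3]1=[N:7][CH2:1][N:8](C(F)(F)F)[C:6]1(C)C`. The step drawn here, read from left to right, is a 1,3-dipolar cycloaddition of a nitrile ylide to an imine. On the left, the nitrile ylide has C3 triply bonded to N7, which bears a formal positive charge, and N7 singly bonded to C1, which bears a formal negative charge. The imine beside it is neutral, with C6 doubly bonded to N8. On the right stands one neutral molecule, a five-membered ring of C3, N7, C1, N8 and C6. Two bonds are new on this side: C3-C6 joins the ethyl-bearing carbon of the ylide to the imine carbon, and C1-N8 joins the methylene end of the ylide to the imine nitrogen. No bond is gone outright. C6-N8 drops to a single bond, and the triple bond of the ylide appears in the ring as a double bond between C3 and N7. In the product, C6 is bonded to C3, N8 and two methyl carbons, and N8 has three neighbours: C1, C6 and the carbon of the trifluoromethyl group. A reaction energy is the difference between the separate, relaxed molecules of the two sides; only the level of the energy changes: the geometries are those of B3LYP-D3(BJ)/def2-SVP; all energies are electronic energies in the gas phase. From B3LYP/def2-SVP to B3LYP-D3(BJ)/def2-SVP this step's reaction energy goes from -56.2 kcal/mol to -65.2 kcal/mol; the shift is -9.0 kcal/mol. In this class, with 45 steps counted, the shift has its median at -6.8 kcal/mol; -8.8 kcal/mol to -5.6 kcal/mol holds eight of ten; this step is among those counted and lies under that span. On a further step of the class, take 6.8 kcal/mol off the value at B3LYP/def2-SVP, and the result estimates its reaction energy at B3LYP-D3(BJ)/def2-SVP, with a margin of 2.0 kcal/mol (how far the span above reaches from its median); the margin tells how well the one level can stand in for the other in this class, not how accurate either is. Worked on this step, -56.2 kcal/mol less 6.8 kcal/mol makes -63.0 kcal/mol, where B3LYP-D3(BJ)/def2-SVP gives -65.2 kcal/mol, a gap of 2.2 kcal/mol, outside the margin.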